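What do the two computed barriers of this step say, and what allowance belongs on a next step of its kind?

Let us begin with the drawing, `N[CH2:6][N:3](O)[CH:1](N)[NH2:4]>>N/[CH:1]=[N:3]/O.N[CH2:6][NH2:4]`. On the left, N3 carries a hydroxyl group and stands between C1 and C6. C1 has one hydrogen, an unlabelled amino group and N4, which is a second amino group. C6 is a methylene carbon with an unlabelled amino group of its own. The steps of one class all share one pattern of changing bonds between the same elements; in this step a carbon-nitrogen bond forms, two carbon-nitrogen bonds break and a carbon-nitrogen single bond becomes a double bond; the members are steps that start from one molecule, taken from a public data set and computed anew. The sorting looks at the changing bonds and at which of them share an atom, at nothing beyond in the molecule; the members hold up to 10 non-hydrogen atoms.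

The reactant is one acyclic molecule with two carbons, four nitrogens and one oxygen. N4 and C6 are joined through C1 and N3, three bonds apart. The amino group N4 passes from C1 to C6, and the reactant comes apart at N3. The bond C6-N4 forms, and C6-N3 and C1-N4 break. C1-N3 rises to a double bond. At the saddle point, C1, N3, C6 and N4 form a ring of four atoms. The products are an amidoxime, `N/[CH:1]=[N:3]/O`, in which C1 now bears one amino group, and methanediamine, `N[CH2:6][NH2:4]`, in which C6 bears two.

Geometries from B3LYP-D3(BJ)/def2-SVP; on them electronic energies in the gas phase, barriers from the minimum at the reactant end of the path. At B3LYP/def2-SVP this step's barrier is 65.1 kcal/mol, at B3LYP-D3(BJ)/def2-SVP 65.0 kcal/mol: a move by -0.1 kcal/mol. Eight of ten of the 162 steps of its class computed alike show a move between -1.6 kcal/mol and +0.2 kcal/mol, with a median of -0.7 kcal/mol: this step lies inside that span. Here the allowance outweighs the class's median move, -0.7 kcal/mol; the barrier at B3LYP-D3(BJ)/def2-SVP of a next step computed alike is estimated by its barrier at B3LYP/def2-SVP with the class's median added, give or take 0.9 kcal/mol: the sum lay that near in eight of ten or more of the steps counted. Left as it stands, this step's 65.1 kcal/mol at B3LYP/def2-SVP lies 0.1 kcal/mol from its barrier at B3LYP-D3(BJ)/def2-SVP; the class's median added gives a sum of 64.4 kcal/mol, 0.6 kcal/mol away: within the allowance; on this step the median added makes the miss larger, not smaller. This step is one of the 162 steps counted.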